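The step as drawn is `C/[N+:6]([O-:1])=[CH:2]/C1CC1.COC[C:5]#[CH:4]>>COC[C:5]1=[CH:4][C@H:2](C2CC2)[N:6](C)[O:1]1`. In the first reactant, N6 carries a methyl group and the formal positive charge, O1 carries the formal negative charge, and C2 bears one hydrogen and a cyclopropyl group. In the second reactant, C4 is the terminal carbon of the triple bond and keeps its hydrogen, while C5 bears a methoxymethyl group. As drawn, from left to right, this step is a 1,3-dipolar cycloaddition of a nitrone to an alkyne. Two bonds form, C2-C4 and O1-C5. C2-N6 drops to a single bond, and C4-C5 is drawn triple on the left and double on the right. The product holds a ring of five atoms: O1, N6, C2, C4 and C5.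

How high is the saddle point between the separated molecules and this ring? And what becomes of that height as one kind of energy gives way to the next? Throughout this discussion, energies are given in electronic energy at ωB97M-V/def2-TZVP//B3LYP-D3(BJ)/def2-SVP in the gas phase and a barrier is counted from the separated molecules, unless something else is named. The calculation finds an 11.3 kcal/mol barrier in electronic energy above the separated molecules at ωB97M-V/def2-TZVP//B3LYP-D3(BJ)/def2-SVP in the gas phase. Zero-point energy is the first term to include, and the saddle point then stands at a 12.2 kcal/mol barrier in electronic energy with zero-point energy above the separated molecules at ωB97M-V/def2-TZVP//B3LYP-D3(BJ)/def2-SVP in the gas phase. Enthalpy comes next, with an 11.7 kcal/mol barrier in enthalpy above the separated molecules at ωB97M-V/def2-TZVP//B3LYP-D3(BJ)/def2-SVP in the gas phase. For free energy, the computed value is a 25.2 kcal/mol barrier in free energy (harmonic, 1 atm) above the separated molecules at ωB97M-V/def2-TZVP//B3LYP-D3(BJ)/def2-SVP in the gas phase. The treatment of the low modes is a further choice, and it brings a 25.7 kcal/mol barrier in free energy (low modes after Grimme, 1 atm) above the separated molecules at ωB97M-V/def2-TZVP//B3LYP-D3(BJ)/def2-SVP in the gas phase.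

A standard state is the reference concentration at which a free energy is quoted, and for dissolved species that reference is a fixed molar concentration in place of a fixed gas pressure. Under that reference, the harmonic treatment brings a 23.3 kcal/mol barrier in free energy (harmonic, 1 M) above the separated molecules at ωB97M-V/def2-TZVP//B3LYP-D3(BJ)/def2-SVP in the gas phase. The low-mode treatment under the same reference brings a 23.8 kcal/mol barrier in free energy (low modes after Grimme, 1 M) above the separated molecules at ωB97M-V/def2-TZVP//B3LYP-D3(BJ)/def2-SVP in the gas phase. Going from electronic energy to free energy (low modes after Grimme, 1 M) at B3LYP-D3(BJ)/def2-SVP in the gas phase raises the barrier, counted from the separated molecules, by 12.5 kcal/mol.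

Where does the step lead? The step has a reaction energy of -42.0 kcal/mol in electronic energy between the minima at the two ends of the path at B3LYP-D3(BJ)/def2-SVP in the gas phase. It also has a reaction energy of -44.5 kcal/mol in electronic energy between the minima at the two ends of the path at ωB97M-V/def2-TZVP//B3LYP-D3(BJ)/def2-SVP in the gas phase.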